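Take the step as drawn, `CC/[CH:3]=[N+:2](/C)[O-:6].C=CC[CH:5]=[CH2:9]>>C=CC[C@@H:5]1[O:6][N:2](C)[C@H:3](CC)[CH2:9]1`, and start with what sits on the reacting atoms. C3 carries an ethyl group, and its neighbour N2 carries a methyl group and the formal positive charge. O6 holds the formal negative charge. On the other partner, C9 is a bare methylene end, while C5 bears an allyl chain.

As drawn, from left to right, this step is a 1,3-dipolar cycloaddition of a nitrone to an alkene.

Which bonds have to change? C3-C9 forms and O6-C5 forms. C3-N2 drops to a single bond, and C9-C5 drops to a single bond. You end up with a ring of five atoms, with oxygen and nitrogen side by side.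

What would you expect from these structures alone? The forecaster reasoned that the ethyl group and the methyl group offered no electronic activation. It judged the pairing largely unactivated, and it expected the barrier to rest mainly on the bond formation itself. The forecaster argued that two pi bonds would be traded for two sigma bonds. That trade should release energy, but the new ring and the loss of the nitrone's delocalization should hold some of it back.

To put numbers on this, fix the terms: unless the sentence names something else, read every energy as electronic energy at ωB97M-V/def2-TZVP on geometries from B3LYP-D3(BJ)/def2-SVP in the gas phase and every barrier as measured from the separated molecules. How high is the saddle point, then? The calculation gives a barrier that comes to 13.0 kcal/mol in electronic energy above the separated molecules at ωB97M-V/def2-TZVP//B3LYP-D3(BJ)/def2-SVP in the gas phase. The blind forecast of 15.0 kcal/mol for the barrier in electronic energy above the separated molecules at ωB97M-V/def2-TZVP//B3LYP-D3(BJ)/def2-SVP in the gas phase was 2.0 kcal/mol too high, which counts as a hit.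

What happens when you change the kind of energy? With zero-point energy you arrive at a barrier that comes to 14.4 kcal/mol in electronic energy with zero-point energy above the separated molecules at ωB97M-V/def2-TZVP//B3LYP-D3(BJ)/def2-SVP in the gas phase. Enthalpy brings a barrier that comes to 13.7 kcal/mol in enthalpy above the separated molecules at ωB97M-V/def2-TZVP//B3LYP-D3(BJ)/def2-SVP in the gas phase. The free energy of activation is the gap in free energy between the saddle point and the starting molecules, the quantity that governs the rate of a step. Here you find a barrier that comes to 26.8 kcal/mol in free energy (harmonic, 1 atm) above the separated molecules at ωB97M-V/def2-TZVP//B3LYP-D3(BJ)/def2-SVP in the gas phase. Swap the treatment of the low modes and you have a barrier that comes to 27.4 kcal/mol in free energy (low modes after Grimme, 1 atm) above the separated molecules at ωB97M-V/def2-TZVP//B3LYP-D3(BJ)/def2-SVP in the gas phase. Swap the standard state instead and you have a barrier that comes to 24.9 kcal/mol in free energy (harmonic, 1 M) above the separated molecules at ωB97M-V/def2-TZVP//B3LYP-D3(BJ)/def2-SVP in the gas phase. Swap both and you land at a barrier that comes to 25.5 kcal/mol in free energy (low modes after Grimme, 1 M) above the separated molecules at ωB97M-V/def2-TZVP//B3LYP-D3(BJ)/def2-SVP in the gas phase.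

What if you keep the structures and change the method? Level after level on the same structures (the saddle point and the minima on both sides, from B3LYP-D3(BJ)/def2-SVP), the barrier in electronic energy above the separated molecules in the gas phase reads 7.8 kcal/mol at B3LYP-D3(BJ)/def2-SVP, 7.4 kcal/mol at B3LYP-D3(BJ)/6-31G(d), 6.7 kcal/mol at PBE0-D3(BJ)/def2-SVP, 12.9 kcal/mol at ωB97X-D/6-311+G(d,p) and 13.0 kcal/mol at ωB97M-V/def2-TZVP. Now take each method in turn against the geometry's own level. Set against B3LYP-D3(BJ)/def2-SVP, B3LYP-D3(BJ)/6-31G(d)//B3LYP-D3(BJ)/def2-SVP moves the barrier, counted from the separated molecules, by 0.4 kcal/mol: the two values count as about the same; both barriers are in electronic energy in the gas phase. Next, set against B3LYP-D3(BJ)/def2-SVP, PBE0-D3(BJ)/def2-SVP//B3LYP-D3(BJ)/def2-SVP lowers the barrier, counted from the separated molecules, by 1.1 kcal/mol; both barriers are in electronic energy in the gas phase. Then, set against B3LYP-D3(BJ)/def2-SVP, ωB97X-D/6-311+G(d,p)//B3LYP-D3(BJ)/def2-SVP raises the barrier, counted from the separated molecules, by 5.1 kcal/mol; both barriers are in electronic energy in the gas phase.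

Now surround the molecules with a continuum: two solvents, two models each. The barrier, counted from the separated molecules, rises by 2.8 kcal/mol on the way from the gas phase into a conductor-like polarizable continuum model of acetonitrile, at B3LYP-D3(BJ)/def2-SVP, in electronic energy, while the barrier, counted from the separated molecules, rises by 2.4 kcal/mol on the way from the gas phase into the SMD (solvation model based on density) continuum model of acetonitrile, at B3LYP-D3(BJ)/def2-SVP, in electronic energy. The barrier, counted from the separated molecules, rises by 1.5 kcal/mol on the way from the gas phase into a conductor-like polarizable continuum model of toluene, at B3LYP-D3(BJ)/def2-SVP, in electronic energy, while the barrier, counted from the separated molecules, rises by 1.7 kcal/mol on the way from the gas phase into the SMD (solvation model based on density) continuum model of toluene, at B3LYP-D3(BJ)/def2-SVP, in electronic energy.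

Where does the step lead? It ends with a reaction energy of -34.7 kcal/mol in electronic energy between the separate, relaxed molecules of the two sides at ωB97M-V/def2-TZVP//B3LYP-D3(BJ)/def2-SVP in the gas phase. On the energy of the whole step, the blind forecast of -28.0 kcal/mol for the reaction energy in electronic energy between the separate, relaxed molecules of the two sides at ωB97M-V/def2-TZVP//B3LYP-D3(BJ)/def2-SVP in the gas phase was 6.7 kcal/mol too high. The path itself has a reaction energy of -29.8 kcal/mol in electronic energy between the minima at the two ends of the path at ωB97M-V/def2-TZVP//B3LYP-D3(BJ)/def2-SVP in the gas phase. The geometry's own method has a reaction energy of -24.5 kcal/mol in electronic energy between the minima at the two ends of the path at B3LYP-D3(BJ)/def2-SVP in the gas phase.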